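The cyclopropyl member: `C1CC1[C@@H:2]([CH2:7][CH:9]=[CH2:6])[CH:4]=[CH2:1]>>C1CC1/[CH:2]=[CH:4]\[CH2:1][CH2:6][CH:9]=[CH2:7]`. The trifluoromethyl member: `FC(F)(F)[C@@H:2]([CH2:7][CH:9]=[CH2:6])[CH:4]=[CH2:1]>>FC(F)(F)/[CH:2]=[CH:4]\[CH2:1][CH2:6][CH:9]=[CH2:7]`. Taken from left to right as drawn, the one reaction is a Cope rearrangement and so is the other.

Both reactions involve the same six labelled carbon atoms, C1, C2, C4, C6, C7 and C9, and the same bond changes. On the left-hand side of each stands an open-chain diene unit in which C2 is a branching carbon: it bears C4, C7, one hydrogen and the varied group. C4 is double-bonded to the end carbon C1, and C7, a methylene carbon, is joined to C9, which is double-bonded to the end carbon C6. The right-hand side is an unbranched chain of these six atoms in the sequence C2, C4, C1, C6, C9, C7, with the varied group on C2. C6-C1 forms, and C7-C2 breaks. C4-C1 drops to a single bond, as does C6-C9; C2-C4 rises to a double bond, as does C9-C7. The one group changed between the two reactions is the substituent on C2: a cyclopropyl group in the cyclopropyl member, a trifluoromethyl group in the trifluoromethyl member. On each side it sits directly on C2, an atom whose bonds change.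

The four numbers rest on the structures optimised at B3LYP-D3(BJ)/def2-SVP; lower means further towards the negative; at 1.0 kcal/mol or less apart, two reaction energies are too close to call; both reaction energies are defined alike: the difference between the reactant and the product, each at its lowest located minimum, with the left-hand side subtracted; only the level changes; the reaction energies stay electronic and in the gas phase. The cyclopropyl member has a reaction energy of -3.7 kcal/mol at B3LYP/def2-SVP, the trifluoromethyl member one of 1.3 kcal/mol: the cyclopropyl member is lower in reaction energy by 5.0 kcal/mol. For the reaction energy at B3LYP-D3(BJ)/def2-SVP the calculation returns -2.5 kcal/mol for the cyclopropyl member and 1.6 kcal/mol for the trifluoromethyl member, so that the cyclopropyl member lies 4.1 kcal/mol lower. The difference, the trifluoromethyl member's reaction energy less the cyclopropyl member's, is itself a reaction energy: that of a formal exchange, the trifluoromethyl member's reaction run forwards and the cyclopropyl member's run backwards. Between B3LYP/def2-SVP and B3LYP-D3(BJ)/def2-SVP the shifts in reaction energy are +1.2 kcal/mol for the cyclopropyl member, +0.3 kcal/mol for the trifluoromethyl member; the difference reads +5.0 kcal/mol at B3LYP/def2-SVP and +4.1 kcal/mol at B3LYP-D3(BJ)/def2-SVP and so changes by 0.9 kcal/mol. The count for this class covers 249 pairs built from 192 reactions: a pair's difference changes by a median of 0.9 kcal/mol, against 1.2 kcal/mol for a reaction energy alone, both as sizes; in eight pairs out of ten the change is 1.7 kcal/mol or less; a lower member can be named at B3LYP/def2-SVP in 201 pairs: at B3LYP-D3(BJ)/def2-SVP the same member is lower in 160, the other in 2, and the call is too close in 39; this pair is part of that count. Looking ahead to the next pair of this class, take the difference at B3LYP-D3(BJ)/def2-SVP to be its value at B3LYP/def2-SVP: within 1.7 kcal/mol of that value eight times out of ten; in 160 of the 201 ranked pairs the lower member stays the same; the 0.9 kcal/mol of a difference compares with 1.2 kcal/mol for a reaction energy on its own: larger, though not double; the accuracy of either level is not what these counts test. The rule, applied to this pair, misses by 0.9 kcal/mol, within the 1.7 kcal/mol allowed; the cyclopropyl member stays the lower member, at B3LYP/def2-SVP and at B3LYP-D3(BJ)/def2-SVP.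

How often such an estimate holds was counted on some computed cases of the class; for further cases it may hold less often.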